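`C[Si:6](C)(C)[C:8](C1CCCC1)=[O:2]`

Three methyl groups sit on Si6 and a cyclopentyl group sits on C8 in the reaction as drawn, `C[Si:6](C)(C)[C:8](C1CCCC1)=[O:2]>>C[Si:6](C)(C)[O:2][C:8]C1CCCC1`.

As drawn, from left to right, this step is a 1,2-shift of silicon from carbon to oxygen in an acylsilane.

What is the molecule on the left? It is an acylsilane with a carbonyl group at its centre: C8 has a double bond to O2 and single bonds to Si6 and to a ring carbon. Si6 is bonded to four carbons, the three methyl carbons and C8. O2 is a terminal atom with no other partner. The ring holds five carbons and has no double bond.

What is the molecule on the right? In `C[Si:6](C)(C)[O:2][C:8]C1CCCC1` O2 stands between Si6 and C8, with a single bond to each. Si6 is bonded to three carbons and one oxygen. C8 shows two bonds as drawn, one to O2 and one to the ring, and carries no hydrogen: this atom is a carbene carbon. Neither side carries a formal charge, and the two molecules are isomers.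

Which bonds change? Si6-O2 is the new bond. Si6-C8 breaks. C8-O2 drops to a single bond.

Each reaction energy is taken between the reactant and the product, each at its lowest located minimum; the comparison is of electronic energies in the gas phase; only the level of the energy changes: the geometries are those of B3LYP-D3(BJ)/def2-SVP.

For this step the calculation gives a reaction energy of 23.4 kcal/mol at M06-2X/def2-TZVP and of 23.7 kcal/mol at ωB97M-V/def2-TZVP: a shift of +0.3 kcal/mol.

Among the 105 steps counted for this class, the shift has a median of +0.6 kcal/mol, eight of ten from +0.3 kcal/mol to +0.8 kcal/mol; this step, one of those counted, lies at the lower end of that span.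

For a further step in this class, its reaction energy at M06-2X/def2-TZVP plus 0.6 kcal/mol stands for the one at ωB97M-V/def2-TZVP, give or take 0.3 kcal/mol (how far the span above reaches from its median); the margin is on the shift between the two levels alone, not on how accurate either level is.

Applied to this step, the rule turns 23.4 kcal/mol into 24.0 kcal/mol (plus 0.6 kcal/mol); at ωB97M-V/def2-TZVP the calculation gives 23.7 kcal/mol, a gap of 0.3 kcal/mol, inside the margin.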